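Notes to self on the pyrone pair. The reaction as drawn for the cyclopropyl member: `O=c1o[cH:9][cH:1][cH:7][cH:3]1.C1CC1[CH:5]=[CH2:2]>>O=C1O[C@H:9]2[CH:1]=[CH:7][C@@H:3]1[CH2:2][C@H:5]2C1CC1`. The ring partner is `O=c1[cH:3][cH:7][cH:1][cH:9]o1`: C9 stands next to the ring oxygen, C3 next to the carbonyl carbon, and C1 and C7 lie between them. Those four ring carbons bear only hydrogen, and this partner is the same in both members. The alkene is `[CH2:2]=[CH:5]C1CC1`, with the cyclopropyl group on C5 and two hydrogens on C2.

Two bonds form, C3-C2 and C9-C5. In the product as drawn, C7-C1 rises to a double bond, C3-C7 and C1-C9 drop to single bonds, and C2-C5 drops to a single bond too.

The other member uses `[CH2:2]=[CH:5]c1c(F)c(F)c(F)c(F)c1F` on the same ring partner: a pentafluorophenyl group replaces the cyclopropyl group on C5. So the change sits right on an atom that gains a bond, and that atom closes onto C9, the carbon beside the ring oxygen. C2, the partner of C5 in the alkene, keeps its two hydrogens and closes onto C3.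

What would one guess from the drawing alone? The forecaster reasoned that the ring oxygen pushes up the occupied frontier orbital of the pyrone. It reasoned that such a ring should pair best with an electron-poor alkene. The forecaster expected the five fluorines to pull on the alkene through the conjugated ring, to lower its empty orbital and to narrow the frontier gap. The cyclopropyl group was thought to be a mild donor that would leave that empty orbital where it was. The forecaster concluded that the pentafluorophenyl member would have the lower barrier, and it guessed a size for the gap as well.

The level is ωB97M-V/def2-TZVP//B3LYP-D3(BJ)/def2-SVP in the gas phase and the energies are given in electronic energy, unless something else is named; a barrier is counted from the separated molecules. The direction first: the blind forecast that the pentafluorophenyl member would have the lower barrier holds: the barrier in electronic energy above the separated molecules at ωB97M-V/def2-TZVP//B3LYP-D3(BJ)/def2-SVP in the gas phase for the pentafluorophenyl member, 20.3 kcal/mol, is lower than that for the cyclopropyl member, 21.5 kcal/mol. On the size of the gap, the blind forecast of 2.5 kcal/mol for the gap by which the pentafluorophenyl member would lie below the other, both barriers taken in electronic energy above the separated molecules at ωB97M-V/def2-TZVP//B3LYP-D3(BJ)/def2-SVP in the gas phase, came out 1.3 kcal/mol too large, which counts as a hit. From member to member, the barrier in electronic energy above the separated molecules at ωB97M-V/def2-TZVP//B3LYP-D3(BJ)/def2-SVP in the gas phase of the pentafluorophenyl member lies 1.2 kcal/mol below that of the cyclopropyl member. Beside that, the barrier in electronic energy above the separated molecules at B3LYP-D3(BJ)/def2-SVP in the gas phase for the pentafluorophenyl member, 15.5 kcal/mol, is lower than that for the cyclopropyl member, 17.6 kcal/mol.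

Now the saddle points, one bond at a time. The group stands on C5. The bond to look at next is C9-C5. C9-C5 at the transition state of the cyclopropyl member, 2.20 Å, is shorter than that bond at the transition state of the pentafluorophenyl member, 2.27 Å. Across the alkene, at the carbon with two hydrogens, the matching bond is C3-C2. C3-C2 at the transition state of the pentafluorophenyl member, 2.11 Å, is shorter than that bond at the transition state of the cyclopropyl member, 2.21 Å.

Each member on its own now. C3-C2 at the transition state of the cyclopropyl member, 2.21 Å, and C9-C5, 2.20 Å, are about the same. C9-C5 at the transition state of the pentafluorophenyl member, 2.27 Å, is longer than C3-C2, 2.11 Å.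

How far the bonds have come is the next question, and for that the bond orders are of Wiberg's kind, in the IAO basis, at B3LYP-D3(BJ)/def2-SVP. C3-C2 and C9-C5 are about equally far along at the transition state of the cyclopropyl member. The mean share of their change in bond order that the two forming bonds have made at the transition state of the cyclopropyl member, 40%, and that at the transition state of the pentafluorophenyl member, 42%, are about the same. On how evenly the two bonds change, the synchronicity at the transition state of the pentafluorophenyl member, 0.87, is smaller than that at the transition state of the cyclopropyl member, 0.99. On the place along the path, the transition state of the cyclopropyl member is early, and the transition state of the pentafluorophenyl member is central. And where the step ends, the reaction energy in electronic energy between the separate, relaxed molecules of the two sides at ωB97M-V/def2-TZVP//B3LYP-D3(BJ)/def2-SVP in the gas phase for the cyclopropyl member, -30.5 kcal/mol, is lower than that for the pentafluorophenyl member, -28.4 kcal/mol.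

And how does the barrier go with the C3-C2 distance at the transition state?

In this pair the lower barrier in electronic energy above the separated molecules at ωB97M-V/def2-TZVP//B3LYP-D3(BJ)/def2-SVP in the gas phase goes with the shorter C3-C2 distance at the transition state.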